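We read the board from left to right, starting with what sits on the ring: `CC(=O)[N:9]1[CH2:5][CH:6]=[C:4]1c1ccccc1Cl>>CC(=O)/[N:9]=[C:4](\c1ccccc1Cl)[CH:6]=[CH2:5]`. The molecule on the left holds a four-membered ring with one nitrogen. N9 carries an acetyl group. C4 carries a phenyl ring with chlorine in the ortho position, and it shares a double bond with C6. C5 is a methylene carbon joined to N9 and C6.

The step drawn here, read from left to right, is a ring opening of N-acyl-2-azetines to N-acyl-1-azadienes.

Comparing the two sides, we see that N9-C5 breaks. N9-C4 rises to a double bond, C6-C5 rises to a double bond, and C4-C6 drops to a single bond. The acetyl group stays on N9, and the chlorophenyl ring stays on C4.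

For the questions ahead, bond orders are Wiberg bond orders in the IAO basis and charges are IAO charges, at B3LYP-D3(BJ)/def2-SVP. How stretched is N9-C5 at the saddle point, and how far has it gone? Where do the bonds around it stand by then? Does N9 pick up charge? How high is the climb, and where does the step end?

We take the breaking bond and go from N9-C5 measuring 1.49 Å at the reactant end of the path to N9-C5 measuring 2.02 Å at the transition state. N9-C5 has made 45% of its change in bond order, with a bond order of 0.57 for N9-C5. The saddle point also has a bond order of 1.37 for N9-C4, a bond order of 1.35 for C6-C5 and a bond order of 1.45 for C4-C6. The transition state is central. The path runs in one stage.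

Now the charges on the two ends of the breaking bond. We read -0.20 e on N9 at the reactant end of the path and then -0.24 e on N9 at the transition state. Beside these stand -0.12 e on C5 at the reactant end of the path and then -0.12 e on C5 at the transition state.

Next comes the height of the climb. Unless something else is named, barriers are counted from the reactant at its lowest located minimum and given in free energy (low modes after Grimme, 1 M), in the gas phase, at ωB97M-V/def2-TZVP//B3LYP-D3(BJ)/def2-SVP. The calculation gives a barrier of 35.6 kcal/mol at ωB97M-V/def2-TZVP//B3LYP-D3(BJ)/def2-SVP in the gas phase, in free energy (low modes after Grimme, 1 M), above the reactant at its lowest located minimum.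

Does a continuum medium change the picture? At B3LYP-D3(BJ)/def2-SVP, in electronic energy, the SMD (solvation model based on density) continuum model of acetonitrile in place of the gas phase moves the barrier, counted from the reactant at its lowest located minimum, by 0.1 kcal/mol: the two values count as about the same.

And where does the step end? It ends at a reaction energy of -13.2 kcal/mol at ωB97M-V/def2-TZVP//B3LYP-D3(BJ)/def2-SVP in the gas phase, in free energy (low modes after Grimme, 1 M), between the reactant and the product, each at its lowest located minimum.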